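I start with what is drawn: `Fc1cc[c:3](=[O:6])[nH:2]c1.[OH2:5]>>Fc1cc[c:3]([OH:6])[n:2]c1.[OH2:5]`. C3 carries O6 through a double bond. N2 sits right next to C3 and carries H2. The ring has six atoms. The fluorine stands on a ring carbon, with one ring atom between it and N2. The partner is water: O5 carries H5.

Now I read off the bonds, one pair at a time. H2-N2 breaks and H2-O5 forms. O5-H5 breaks and O6-H5 forms. C3-O6 drops to a single bond. The step drawn here, read from left to right, is a tautomerisation by a 1,3-proton shift over one relay molecule.

That settles the bonds, and the structures leave the energies open. How high is the saddle point? From which starting point do I count it? How far does the number move from one level to the next? Where does the step end?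

I take the height first, and I fix my convention now: unless something else is named, barriers are counted from the separated molecules and given in electronic energy, in a conductor-like polarizable continuum model of water, at ωB97M-V/def2-TZVP//B3LYP-D3(BJ)/ma-def2-SVP (with p functions on hydrogen); the geometries were optimised in that medium too. The calculation finds a 10.1 kcal/mol barrier in electronic energy above the separated molecules at ωB97M-V/def2-TZVP//B3LYP-D3(BJ)/ma-def2-SVP (with p functions on hydrogen) in a conductor-like polarizable continuum model of water.

Next I turn to the starting point. The two partners can form a complex, and that complex is a zero of its own. I move the count there. The step now shows a 15.8 kcal/mol barrier in electronic energy above the complex of the two partners at ωB97M-V/def2-TZVP//B3LYP-D3(BJ)/ma-def2-SVP (with p functions on hydrogen) in a conductor-like polarizable continuum model of water.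

I want the distance between the two zeros as well, so I go to the level of the geometries. Counted from the complex of the two partners the barrier in electronic energy at B3LYP-D3(BJ)/ma-def2-SVP (with p functions on hydrogen) in a conductor-like polarizable continuum model of water is 6.0 kcal/mol higher than counted from the separated molecules. One caution: in a basis of this size each partner borrows the other's basis functions once the two are close, which lowers the complex and the transition state by a few kcal/mol against the separated molecules (basis-set superposition).

I commit to that and move on to the next open question. What happens when I keep the geometries and change the method? Level after level on the same structures (the saddle point and the minima on both sides, from B3LYP-D3(BJ)/ma-def2-SVP (with p functions on hydrogen)), the barrier in electronic energy above the separated molecules in a conductor-like polarizable continuum model of water reads 8.9 kcal/mol at B3LYP-D3(BJ)/ma-def2-SVP (with p functions on hydrogen), 9.3 kcal/mol at B3LYP-D3(BJ)/def2-TZVP, 8.6 kcal/mol at M06-2X/def2-TZVP and 10.1 kcal/mol at ωB97M-V/def2-TZVP.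

One question remains, the end of the path. The step has a reaction energy of 3.5 kcal/mol in electronic energy between the minima at the two ends of the path at B3LYP-D3(BJ)/ma-def2-SVP (with p functions on hydrogen) in a conductor-like polarizable continuum model of water. The same step has a reaction energy of 1.6 kcal/mol in electronic energy between the minima at the two ends of the path at ωB97M-V/def2-TZVP//B3LYP-D3(BJ)/ma-def2-SVP (with p functions on hydrogen) in a conductor-like polarizable continuum model of water.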